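`C[C:1](=[S:4])[O:3][c:8]1ccccc1Oc1ccccc1>>C[C:1]([S:4][c:8]1ccccc1Oc1ccccc1)=[O:3]`

`COC(OC)c1cccc[c:8]1[O:3][C:1](C)=[S:4]>>COC(OC)c1cccc[c:8]1[S:4][C:1](C)=[O:3]`

Read from left to right, both reactions drawn here are of one class: each is a 1,3 shift of an aryl group from oxygen to sulfur in O-aryl thiono compounds.

Same core in the phenoxy member and the dimethoxymethyl member: a methyl group on C1, C1 double-bonded to S4 and single-bonded to O3, and O3 attached to C8, a carbon of a benzene ring. The bond changes are shared as well, and I write them once. C8-S4 forms and C8-O3 breaks, which carries the ring from O3 over to S4. At the other end of the unit, O3-C1 rises to a double bond and C1-S4 drops to a single bond. C1 keeps its methyl group throughout.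

The one thing changed is the group on the ring carbon next to C8, ortho to the reacting position. In the phenoxy member it is a phenoxy group: an oxygen linking this ring to another benzene ring. In the dimethoxymethyl member it is a dimethoxymethyl group: a carbon bonded to the ring, carrying one hydrogen and two methoxy groups. Either group stands next to C8, the atom that swaps O3 for S4, and on no atom that gains or loses a bond itself. Its own bonds stay as drawn, and the other ring positions carry hydrogen.

Each product is a thioester: C1 carries the methyl group, a double bond to O3 and a single bond to S4, and S4 sits on C8, with the phenoxy or dimethoxymethyl group still on the neighbouring ring carbon.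

The geometries come from the gas phase for both media; no lower barrier is named where the two lie within 1.0 kcal/mol; every barrier below is an electronic energy at B3LYP-D3(BJ)/def2-SVP; for either member a barrier is the height above the reactant at its lowest located minimum.

In the gas phase one finds a barrier of 41.9 kcal/mol for the phenoxy member and of 40.4 kcal/mol for the dimethoxymethyl member; the gap is 1.5 kcal/mol, and the lower barrier is the dimethoxymethyl member's.

In a conductor-like polarizable continuum model of toluene, the phenoxy member has a barrier of 42.0 kcal/mol and the dimethoxymethyl member one of 40.4 kcal/mol: the two lie 1.6 kcal/mol apart, and the dimethoxymethyl member has the lower barrier.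

Going from the gas phase to the conductor-like model of toluene, the barrier of the phenoxy member moves by +0.1 kcal/mol, that of the dimethoxymethyl member by 0.0 kcal/mol; the gap, the dimethoxymethyl member's barrier less the phenoxy member's, goes from -1.5 kcal/mol to -1.6 kcal/mol: a move of 0.1 kcal/mol.

Across 160 counted pairs of 145 reactions in this class, barriers move by 0.2 kcal/mol in the median, gaps by 0.1 kcal/mol, each taken without its sign; in eight of ten pairs the gap moves by 0.3 kcal/mol at most; of the 41 pairs whose gap is called in the gas phase, the order in the conductor-like model of toluene is the same in 33, the reverse in none and too close to call in 8; the class's count takes in this pair too.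

Where a further pair of the class comes in, the gap in the gas phase carries over to the conductor-like model of toluene as it is, within 0.3 kcal/mol in eight cases of ten; a barrier by itself moves by 0.2 kcal/mol in the median, at least twice as far as a gap (0.1 kcal/mol); these numbers leave aside how near the continuum model comes to the truth.

Here the gap moves by 0.1 kcal/mol, which is within the allowance of 0.3 kcal/mol; and the order stands: the lower barrier is the dimethoxymethyl member's in the gas phase and in the conductor-like model of toluene.

How often such an estimate holds was counted on some computed cases of the class; for further cases it may hold less often.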